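Begin with the bonds: in `C[C:6]([CH3:8])=[C:9](C)[C:2](c1ccccc1F)=[O:5]>>C[C:6](=[CH2:8])/[C:9](C)=[C:2](/c1ccccc1F)[OH:5]`, H8-O5 has to form and H8-C8 has to break. Where does H8 start? On C8, a methyl carbon attached to C6. Where does it land? On O5, the carbonyl oxygen attached to C2, and C2 also carries a phenyl ring with a fluorine on it.

Now walk along the chain between those two ends. You read off the drawing that C8-C6 rises to a double bond and C6-C9 drops to a single bond. Further along, C9-C2 rises to a double bond and C2-O5 drops to a single bond. The step drawn here, read from left to right, is a [1,5] sigmatropic shift of hydrogen from a methyl group, cis to the carbonyl group, to the oxygen of an enone or enal, giving a dienol.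

The saddle point and the minima on both sides were optimised at B3LYP-D3(BJ)/def2-SVP, and each other level you meet here is a single point on those geometries. So you have two questions. How high is the barrier for this step? And how far does that number differ from level to level? For what comes now, unless the sentence names something else, read every energy as electronic energy at B3LYP-D3(BJ)/def2-SVP in the gas phase and every barrier as measured from the reactant at its lowest located minimum.

Take the differences in turn. What if you keep the functional and change only the basis set? Set against B3LYP-D3(BJ)/def2-SVP, B3LYP-D3(BJ)/def2-TZVP//B3LYP-D3(BJ)/def2-SVP raises the barrier, counted from the reactant at its lowest located minimum, by 1.6 kcal/mol; both barriers are in electronic energy in the gas phase. Now swap the functional and stay on that basis set. Set against B3LYP-D3(BJ)/def2-SVP, PBE0-D3(BJ)/def2-TZVP//B3LYP-D3(BJ)/def2-SVP moves the barrier, counted from the reactant at its lowest located minimum, by 0.6 kcal/mol: the two values count as about the same; both barriers are in electronic energy in the gas phase. Swap it once more, with the basis set unchanged. Set against B3LYP-D3(BJ)/def2-SVP, ωB97M-V/def2-TZVP//B3LYP-D3(BJ)/def2-SVP raises the barrier, counted from the reactant at its lowest located minimum, by 3.7 kcal/mol; both barriers are in electronic energy in the gas phase. Then return to the basis set of the geometry's own level, with one further functional. Set against B3LYP-D3(BJ)/def2-SVP, ωB97X-D/def2-SVP//B3LYP-D3(BJ)/def2-SVP raises the barrier, counted from the reactant at its lowest located minimum, by 2.3 kcal/mol; both barriers are in electronic energy in the gas phase.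

And the barriers themselves, in that same order? With the saddle point and the minima on both sides kept as optimised at B3LYP-D3(BJ)/def2-SVP, the barrier in electronic energy above the reactant at its lowest located minimum in the gas phase comes to 27.2 kcal/mol at B3LYP-D3(BJ)/def2-SVP, 28.8 kcal/mol at B3LYP-D3(BJ)/def2-TZVP, 26.6 kcal/mol at PBE0-D3(BJ)/def2-TZVP, 30.9 kcal/mol at ωB97M-V/def2-TZVP and 29.5 kcal/mol at ωB97X-D/def2-SVP.

One number remains for you to collect at each level: what reaction energy belongs to the step from `CC(C)=C(C)C(=O)c1ccccc1F` to `C=C(C)/C(C)=C(\O)c1ccccc1F`? The calculation starts with a 10.8 kcal/mol reaction energy in electronic energy between the reactant and the product, each at its lowest located minimum at B3LYP-D3(BJ)/def2-SVP in the gas phase. Next stand a 10.2 kcal/mol reaction energy in electronic energy between the reactant and the product, each at its lowest located minimum at B3LYP-D3(BJ)/def2-TZVP//B3LYP-D3(BJ)/def2-SVP in the gas phase and a 9.4 kcal/mol reaction energy in electronic energy between the reactant and the product, each at its lowest located minimum at PBE0-D3(BJ)/def2-TZVP//B3LYP-D3(BJ)/def2-SVP in the gas phase. Then come a 9.8 kcal/mol reaction energy in electronic energy between the reactant and the product, each at its lowest located minimum at ωB97M-V/def2-TZVP//B3LYP-D3(BJ)/def2-SVP in the gas phase and an 11.1 kcal/mol reaction energy in electronic energy between the reactant and the product, each at its lowest located minimum at ωB97X-D/def2-SVP//B3LYP-D3(BJ)/def2-SVP in the gas phase.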